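Looking at `c1(cccc(C(O)=O)n1)Cc1c2n([cH:8][c:9]([cH:7]c2)Cl)nc1N1CCCCCC1.[CH3:3]>>C1CCN(c2c(c3C=[CH:7][C:9]([C@@H:8]([CH3:3])n3n2)Cl)Cc2nc(C(=O)O)ccc2)CCC1`, the forecaster thought first of a small radical reaching a ring carbon that carries only a hydrogen. As drawn, the step is an attack of a small carbon radical at a carbon of a six-membered aromatic ring. The methyl carbon is C3, and the bond that forms is C8-C3. The six-membered ring of the substrate holds the bridgehead nitrogen, C8, C9 with its chlorine, C7 and two further carbons.

Only slight hindrance should arise at C8, and the chlorine next door should add only a slight penalty. The forecaster judged the distant pyridine acid and azepane groups to be spectators. The step should cost some of the ring's aromatic character, but the forecaster expected a well stabilized radical in return. The forecaster pictured the spin sitting on C9 and spreading through C7 into the pyrazole ring. The chlorine should donate a little through its lone pairs. The forecaster thought the methyl radical nearly neutral in polarity, so spin delocalization should count for more than charge transfer.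

For the height of the barrier, the forecaster reasoned from methyl addition to a simple benzene ring. This fused ring was thought to be less strongly aromatic, and it should be easier to attack. The forecaster reasoned that joining two species into one should cost translational and rotational entropy, which would add to the free energy. The forecaster combined these two parts into one estimate. The forecaster expected an exergonic step with an early transition state, so the forming C8-C3 bond should stay long.

Now for the numbers. The measure is gas-phase free energy (1 atm, 298 K, low modes treated after Grimme), from the isolated molecules. The source of both energies and geometries is the neural network potential OrbMol v2.

Methyl addition at C8 comes with a barrier that comes to 14.5 kcal/mol. The blind guess of 16.0 kcal/mol for the barrier proved 1.5 kcal/mol too high. The balance of the whole step shows a reaction energy of -20.0 kcal/mol between the separated, relaxed molecules of the two sides. The barrier rests on one initial conformer.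

Next come the ring bonds. As drawn, C8-C9 turns into a single bond in the product. The calculation gives C8-C9 of length 1.35 Å at the start of the path, C8-C9 measuring 1.38 Å at the saddle and C8-C9 measuring 1.50 Å in the path's last minimum. The neighbouring ring bond comes with C9-C7 measuring 1.42 Å at the path's start, C9-C7 measuring 1.41 Å at the saddle and C9-C7 measuring 1.36 Å at the path's product end.

That leaves the new bond itself. The optimised structures show a C8-C3 length of 1.53 Å at the end of the path and C8-C3 measuring 2.29 Å at the saddle point. The guess of 2.30 Å for C8-C3 lay 0.01 Å too long. The potential stands in for ωB97M-V in def2-TZVPD. To agree with DFT on like steps, the energy of the separated reactants was raised by four tenths of a kcal/mol.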